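A: Read the groups off the drawing of `CO[C:1](=[CH2:3])[O:6][CH2:4][C:7](c1cc(F)cc(F)c1)=[CH2:5]>>CO[C:1]([CH2:3][CH2:5][C:7](c1cc(F)cc(F)c1)=[CH2:4])=[O:6]`. C1 carries a methoxy group and O6, and the methylene end C3 is double-bonded to C1. O6 runs through the methylene C4 to C7, and C7 carries the 3,5-difluorophenyl ring and the methylene end C5.

B: And the second member?

A: It is `CO[C:1](=[CH2:3])[O:6][CH2:4][C:7](c1ccncc1)=[CH2:5]>>CO[C:1]([CH2:3][CH2:5][C:7](c1ccncc1)=[CH2:4])=[O:6]`, with a 4-pyridyl ring on C7 and everything else as before.

B: Which bonds have to change?

A: C3-C5 forms and O6-C4 breaks. C1-O6 rises to a double bond and C4-C7 rises to a double bond. C3-C1 drops to a single bond and C7-C5 drops to a single bond. The reacting atoms form a ring of six atoms, a boat at the transition state.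

B: Where does the varied ring sit relative to those bonds?

A: C7 is an end of neither C3-C5 nor O6-C4. It stands next to C5 and next to C4.

B: What would one expect from these structures?

A: The forecaster reasoned that the ring on C7 would conjugate with the C7-C5 double bond in the reactant and that this conjugation would be partly lost at the transition state. It argued that the 4-pyridyl group would bind the reactant alkene more tightly and would tolerate electron deficiency at C7 less well. The forecaster judged that the 3,5-difluorophenyl group would withdraw mainly by induction and would leave the reactant less stabilised and the transition state less penalised. The forecaster expected the 3,5-difluorophenyl member to have the lower barrier. It guessed a size for that gap as well. Unless something else is named, an energy here is an electronic energy at ωB97M-V/def2-TZVP on geometries from B3LYP-D3(BJ)/def2-SVP in the gas phase and a barrier is counted from the reactant at its lowest located minimum. On the order of the two members, the blind forecast that the 3,5-difluorophenyl member would have the lower barrier does not hold: the barrier in electronic energy above the reactant at its lowest located minimum at ωB97M-V/def2-TZVP//B3LYP-D3(BJ)/def2-SVP in the gas phase for the 4-pyridyl member, 25.9 kcal/mol, is lower than that for the 3,5-difluorophenyl member, 27.2 kcal/mol. The blind forecast of 1.2 kcal/mol for the gap by which the 3,5-difluorophenyl member would lie below the other, both barriers taken in electronic energy above the reactant at its lowest located minimum at ωB97M-V/def2-TZVP//B3LYP-D3(BJ)/def2-SVP in the gas phase, came out 2.5 kcal/mol too large.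

B: Put the two barriers side by side.

A: In the calculation, the barrier in electronic energy above the reactant at its lowest located minimum at ωB97M-V/def2-TZVP//B3LYP-D3(BJ)/def2-SVP in the gas phase of the 3,5-difluorophenyl member lies 1.3 kcal/mol above that of the 4-pyridyl member.

B: And with the method that made the geometries?

A: The barrier in electronic energy above the reactant at its lowest located minimum at B3LYP-D3(BJ)/def2-SVP in the gas phase for the 4-pyridyl member, 21.3 kcal/mol, and that for the 3,5-difluorophenyl member, 22.1 kcal/mol, are about the same.

B: Now the transition states. The ring stands on C7, and C5 is its neighbour. What about the new bond at C5?

A: By bond order is meant the Wiberg bond order in the IAO basis, by charge the IAO charge, at B3LYP-D3(BJ)/def2-SVP. For that bond, C3-C5 at the transition state of the 4-pyridyl member, 2.43 Å, is longer than that bond at the transition state of the 3,5-difluorophenyl member, 2.32 Å.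

B: And the bond on the far side of the ring?

A: There O6-C4 at the transition state of the 4-pyridyl member, 1.80 Å, is longer than that bond at the transition state of the 3,5-difluorophenyl member, 1.75 Å.

B: Where do the saddle points stand on the path?

A: The transition state is early in both members.

B: What about the charges on the reacting atoms?

A: The two members are about the same in the charge on C3, the charge on O6, the charge on C4 and the charge on C5, all at the transition state.

B: And where does the step end?

A: At the product, the reaction energy in electronic energy between the reactant and the product, each at its lowest located minimum at ωB97M-V/def2-TZVP//B3LYP-D3(BJ)/def2-SVP in the gas phase for the 4-pyridyl member, -37.2 kcal/mol, and that for the 3,5-difluorophenyl member, -36.4 kcal/mol, are about the same.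

B: Does the C3-C5 distance at the transition state go along with the barrier in this pair?

A: In this pair the lower barrier in electronic energy above the reactant at its lowest located minimum at ωB97M-V/def2-TZVP//B3LYP-D3(BJ)/def2-SVP in the gas phase goes with the longer C3-C5 distance at the transition state.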